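A: The forecaster could see the two drawn structures, the list of bonds that change, and the level and medium that were asked for. It could see no geometry of the saddle point and no energy.

B: Then let us read the same drawings. The reactant is `[H]/[N:5]=[C:1](\C)[C:6](C)(O)[OH:9]` and the product is `C[C:1]1([OH:9])[NH:5][C:6]1(C)O`.

A: In the reactant, C1 carries a double bond to N5 and a single bond to C6. C6 holds a methyl group and two hydroxyl groups, and one of these is O9. In the product, C1, N5 and C6 make a ring of three atoms, and each ring carbon bears one hydroxyl group.

B: So three bonds are to be named. C6-N5 forms. C1-O9 forms. C6-O9 breaks. The four reacting atoms make a ring of four at the transition state.

A: Now the reasoning. The forecaster pictured O9 bridging C1 and C6 while N5 closes onto C6. It reasoned that two such tight arrangements, one upon the other, should cost a great deal.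

B: Did it see any relief?

A: The forecaster thought that the hydroxyl group remaining on C6 could donate some electron density, and it thought that the methyl groups could support positive character on the two carbons. It judged that neither effect would be enough to make the step easy. The barrier was therefore expected in the range that the forecaster thought typical of a hydroxyl shift to a neighbouring carbon.

B: And the geometry?

A: Both new bonds were expected to be partly made. The forecaster reasoned that C1-O9 should be stretched beyond a normal single bond, and it expected the same length for C6-N5 since it judged nitrogen to be of like size. With all changing bonds pictured at intermediate lengths, the transition state was expected to be central.

B: Then to the saddle point itself. What lengths does the calculation give?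

A: It gives lengths of 2.25 Å for C6-N5 and 1.69 Å for C1-O9 and 2.24 Å for C6-O9 at the transition state.

B: How far has each bond changed there? Say what the measure is.

A: On the measure: the charges are IAO charges and the bond orders are of Wiberg's kind, in the IAO basis, at B3LYP-D3(BJ)/def2-SVP on the data set's geometries. On the three bonds: C6-N5 has made 20% of its change in bond order at the transition state, C1-O9 has made 53% of its change in bond order, and C6-O9 has made 81% of its change in bond order.

B: And the average?

A: The calculation finds that on average the three forming and breaking bonds stand at 51% of their change in bond order. It also gives a synchronicity of 0.69 at the transition state.

B: What about the bond between C1 and N5, drawn double in the reactant and single in the product?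

A: The calculation gives C1-N5 with a bond order of 1.37 at the transition state.

B: And the charges on the four reacting atoms?

A: On the carbon that O9 leaves and on O9 itself, the calculation puts 0.40 e on C6 and -0.66 e on O9. On the other pair it puts 0.28 e on C1 and -0.62 e on N5.

B: Now the energies. State the convention.

A: For everything that comes next, the level is B3LYP-D3/TZVP in the gas phase and the energies are given in electronic energy, unless something else is named; a barrier is counted from the reactant as the data set optimised it on its own. The saddle point and the energies, at B3LYP-D3/TZVP, come from the RGD1 data set, which assigned the saddle point to this reaction with a trained classifier and reports no path followed from it at a DFT level; ours, on the data set's geometries, are the bond orders and charges, at B3LYP-D3(BJ)/def2-SVP.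

B: How high is the climb?

A: The calculation gives a barrier of 69.8 kcal/mol in electronic energy at B3LYP-D3/TZVP in the gas phase (above the reactant as the data set optimised it on its own).

B: And between the two sides?

A: The calculation gives a 21.7 kcal/mol reaction energy in electronic energy at B3LYP-D3/TZVP in the gas phase (between the molecules of the two sides, each as the data set optimised it on its own).

B: The way back, then?

A: For the back reaction the calculation gives a reverse barrier in electronic energy at B3LYP-D3/TZVP in the gas phase (above the product as the data set optimised it on its own) that comes to 48.1 kcal/mol.

B: Take the items one at a time. The ring-closing bond?

A: On that length: the blind forecast of 1.95 Å for C6-N5 at the transition state came out 0.30 Å too short.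

B: The bond to the migrating oxygen?

A: On that length: the forecast of 1.95 Å for C1-O9 came out 0.26 Å too long.

B: The position of the transition state?

A: On the position: the blind forecast that the transition state would be central holds: the transition state is central.

B: And the energy?

A: On the barrier: the blind forecast of 56.0 kcal/mol for the barrier in electronic energy at B3LYP-D3/TZVP in the gas phase (above the reactant as the data set optimised it on its own) came out 13.8 kcal/mol too low.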